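I start with the drawing: `COC[CH2:8][OH:1].Fc1cc(F)cc([N:7]=[CH2:3])c1>>COC[CH:8]=[O:1].Fc1cc(F)cc([NH:7][CH3:3])c1`. On the left I see two molecules. C8 bears O1, H8 and a methoxymethyl group. O1 bears H1, so this partner is an alcohol. The other partner is an imine. C3 is a methylene end, double-bonded to N7. N7 bears a phenyl ring with two fluorine atoms, both meta to N7.

Now I read the changes. H8 leaves C8 and ends on C3. H1 leaves O1 and ends on N7. So two bonds form, H8-C3 and H1-N7. Two bonds break, H8-C8 and O1-H1. C8-O1 rises to a double bond. C3-N7 drops to a single bond. The alcohol ends as an aldehyde, and the imine ends as an amine with the former H1 on N7. Both hydrogens cross from one molecule to the other.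

The step drawn here, read from left to right, is an uncatalysed transfer of two hydrogens from an alcohol to an imine.

I need the energy of this crossing. The saddle point and the minima on both sides were optimised at B3LYP-D3(BJ)/def2-SVP. Every other level here is a single point on those geometries. The setting, unless another is named: electronic energy, B3LYP-D3(BJ)/def2-SVP, the gas phase, with a barrier measured from the separated molecules. Two questions are open. What does each other level do to the barrier? And how high is the barrier at each one?

I take the shifts now. I begin with the dispersion term. At B3LYP-D3(BJ)/def2-SVP, in electronic energy, the D3(BJ) dispersion term lowers the barrier, counted from the separated molecules, by 5.7 kcal/mol. Next I change the basis set alone. From B3LYP-D3(BJ)/def2-SVP to B3LYP-D3(BJ)/def2-TZVP//B3LYP-D3(BJ)/def2-SVP the barrier, counted from the separated molecules, rises by 5.9 kcal/mol; both barriers are in electronic energy in the gas phase. Now I turn to another functional, with its two basis sets. From B3LYP-D3(BJ)/def2-SVP to M06-2X/6-311+G(d,p)//B3LYP-D3(BJ)/def2-SVP the barrier, counted from the separated molecules, rises by 11.2 kcal/mol; both barriers are in electronic energy in the gas phase. Then comes its second basis set. From B3LYP-D3(BJ)/def2-SVP to M06-2X/def2-TZVP//B3LYP-D3(BJ)/def2-SVP the barrier, counted from the separated molecules, rises by 11.3 kcal/mol; both barriers are in electronic energy in the gas phase. One functional remains. From B3LYP-D3(BJ)/def2-SVP to ωB97X-D/6-311+G(d,p)//B3LYP-D3(BJ)/def2-SVP the barrier, counted from the separated molecules, rises by 8.9 kcal/mol; both barriers are in electronic energy in the gas phase.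

Now the barriers themselves, in the same order. With the saddle point and the minima on both sides kept as optimised at B3LYP-D3(BJ)/def2-SVP, the barrier in electronic energy above the separated molecules in the gas phase comes to 17.3 kcal/mol at B3LYP-D3(BJ)/def2-SVP, 23.0 kcal/mol at B3LYP/def2-SVP, 23.2 kcal/mol at B3LYP-D3(BJ)/def2-TZVP, 28.5 kcal/mol at M06-2X/6-311+G(d,p), 28.6 kcal/mol at M06-2X/def2-TZVP and 26.2 kcal/mol at ωB97X-D/6-311+G(d,p).

One question is left. What is the energy between the two sides of the arrow at each level? I keep my order. I begin with a -11.4 kcal/mol reaction energy in electronic energy between the separate, relaxed molecules of the two sides at B3LYP-D3(BJ)/def2-SVP in the gas phase. Next I write down a -11.0 kcal/mol reaction energy in electronic energy between the separate, relaxed molecules of the two sides at B3LYP/def2-SVP//B3LYP-D3(BJ)/def2-SVP in the gas phase. Then comes a -9.0 kcal/mol reaction energy in electronic energy between the separate, relaxed molecules of the two sides at B3LYP-D3(BJ)/def2-TZVP//B3LYP-D3(BJ)/def2-SVP in the gas phase. The next two entries are a -7.3 kcal/mol reaction energy in electronic energy between the separate, relaxed molecules of the two sides at M06-2X/6-311+G(d,p)//B3LYP-D3(BJ)/def2-SVP in the gas phase and a -7.6 kcal/mol reaction energy in electronic energy between the separate, relaxed molecules of the two sides at M06-2X/def2-TZVP//B3LYP-D3(BJ)/def2-SVP in the gas phase. My final entry is a -9.7 kcal/mol reaction energy in electronic energy between the separate, relaxed molecules of the two sides at ωB97X-D/6-311+G(d,p)//B3LYP-D3(BJ)/def2-SVP in the gas phase.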